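The alkyne `[CH:9]#[C:2]Cc1cccc(OC)c1` is terminal: one carbon of the triple bond, C9, carries a hydrogen, and the other, C2, carries a methylene group that links it to a benzene ring with a methoxy group on it. The partner `[N-:5]=[N+:6]=[O:4]` is a chain of three atoms, with N6 in the middle, N5 at one end and O4 at the other. Neither end of the chain carries a substituent. The two ends of the chain can meet the two carbons of the alkyne in two orientations, and these orientations make up the fork. On the substituted carbon at nitrogen path, `[N-:5]=[N+:6]=[O:4].COc1cccc(C[C:2]#[CH:9])c1>>COc1cccc(C[c:2]2[n:5][n:6][o:4][cH:9]2)c1`, the bonds O4-C9 and N5-C2 form and give `COc1cccc(Cc2conn2)c1`. On the substituted carbon at oxygen path, `[N-:5]=[N+:6]=[O:4].COc1cccc(C[C:2]#[CH:9])c1>>COc1cccc(C[c:2]2[o:4][n:6][n:5][cH:9]2)c1`, the bonds O4-C2 and N5-C9 form and give `COc1cccc(C[c:2]2[cH:9][n:5][n:6][o:4]2)c1`. Two bonds form on each path, and each product holds a ring of five atoms. In both rings C2 stays joined to C9, and N6 stays between N5 and O4. The paths differ in the neighbour of the carbon that bears the arm with the methoxy-substituted ring: a ring nitrogen in one product, the ring oxygen in the other.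

From these structures alone, the forecaster reasoned that the filled pi system of the alkyne would feed the empty orbital of the chain. The forecaster reasoned that this empty orbital would have its largest coefficient on N5. The forecaster thought that the methylene group on C2 would act as a weak donor, and it reasoned that the filled orbital would then be largest on C9. Matching large with large would pair N5 with C9 and would leave O4 for C2. The forecaster expected that the substituted carbon at oxygen path would have the lower barrier.

Unless the sentence names something else, read every energy as electronic energy at ωB97M-V/def2-TZVP on geometries from B3LYP-D3(BJ)/def2-SVP in the gas phase and every barrier as measured from the separated molecules. For the two barriers of the fork, the blind forecast that the substituted carbon at oxygen path would have the lower barrier does not hold: the barrier in electronic energy above the separated molecules at ωB97M-V/def2-TZVP//B3LYP-D3(BJ)/def2-SVP in the gas phase on the substituted carbon at oxygen path, 28.1 kcal/mol, and that on the substituted carbon at nitrogen path, 28.8 kcal/mol, are about the same.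

What do the two saddle points look like? On each path the reacting atoms form a ring of five atoms at the transition state. The optimised structure on one path has 2.18 Å for O4-C2 and 2.02 Å for N5-C9 at the transition state of the substituted carbon at oxygen path. The optimised structure on the other path has 2.12 Å for O4-C9 and 2.05 Å for N5-C2 at the transition state of the substituted carbon at nitrogen path. By bond order is meant the Wiberg bond order in the IAO basis, by charge the IAO charge, at B3LYP-D3(BJ)/def2-SVP. As for the position along each path, the transition state is early in both paths.

Now the gap between the two saddle points. In the calculation, the barrier in electronic energy above the separated molecules at ωB97M-V/def2-TZVP//B3LYP-D3(BJ)/def2-SVP in the gas phase of the substituted carbon at nitrogen path and that of the substituted carbon at oxygen path lie 0.7 kcal/mol apart, which counts as about the same. The substituted carbon at oxygen path and the substituted carbon at nitrogen path lie too close to name a winner.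

How is charge spread over the reacting atoms at the two saddle points? The oxygen end shows a charge of -0.29 e on O4 at the transition state of the substituted carbon at oxygen path and a charge of -0.27 e on O4 at the transition state of the substituted carbon at nitrogen path. At the nitrogen end of the chain, the charge on N5 at the transition state of the substituted carbon at oxygen path, -0.15 e, and that at the transition state of the substituted carbon at nitrogen path, -0.16 e, are about the same. The substituted carbon C2 shows a charge of 0.03 e on C2 at the transition state of the substituted carbon at oxygen path and a charge of -0.01 e on C2 at the transition state of the substituted carbon at nitrogen path. The terminal carbon C9 shows a charge of -0.21 e on C9 at the transition state of the substituted carbon at oxygen path and a charge of -0.17 e on C9 at the transition state of the substituted carbon at nitrogen path.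

The two rings at the ends of the paths can be set side by side as well. The reaction energy in electronic energy between the separate, relaxed molecules of the two sides at ωB97M-V/def2-TZVP//B3LYP-D3(BJ)/def2-SVP in the gas phase on the substituted carbon at oxygen path, -47.4 kcal/mol, is lower than that on the substituted carbon at nitrogen path, -45.6 kcal/mol. One further comparison concerns the barriers on the same geometries. The barrier in electronic energy above the separated molecules at B3LYP-D3(BJ)/def2-SVP in the gas phase on the substituted carbon at oxygen path, 22.7 kcal/mol, and that on the substituted carbon at nitrogen path, 23.6 kcal/mol, are about the same.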